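The case under discussion is drawn as `CS(=O)(=O)[N:2]=[N+:6]=[N-:5].C1CC[C:7](=[CH2:9])C1>>CS(=O)(=O)[N:2]1[N:6]=[N:5][C:7]2(CCCC2)[CH2:9]1`. On the left, N2 carries a methylsulfonyl group and stands at one end of a chain of three nitrogen atoms, with N6 in the middle bearing the formal positive charge and N5 at the far end bearing the formal negative charge. N5 has no substituent. In the alkene, C9 is a bare methylene end, while C7 is a member of the cyclopentane ring and is bonded to two ring carbons.

As drawn, from left to right, this step is a 1,3-dipolar cycloaddition of an azide to an alkene.

Two bonds form, N2-C9 and N5-C7. C9-C7 drops to a single bond, and N2-N6 drops to a single bond. In the product, a five-membered ring holds N2, N6, N5, C7 and C9, and C7 is the spiro centre shared with the cyclopentane ring.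

The forecaster reasoned that the sulfonyl group should pull density from the azide and lower its empty pi level. It reasoned that the dialkyl alkene should be relatively electron rich, and that its filled pi orbital should interact strongly with that empty level. The forecaster concluded that the barrier should lie somewhat below that of a generic azide-alkene addition. The forecaster expected the step to release energy, since two strong sigma bonds should replace two weaker pi interactions. The spiro quaternary centre should temper that gain slightly.

How high does the path climb? A figure for the climb needs a stated convention. Here the level is ωB97M-V/def2-TZVP//B3LYP-D3(BJ)/def2-SVP in the gas phase, energies are told in electronic energy and a barrier is measured from the separated molecules, save where something else is named. The calculation arrives at a 20.3 kcal/mol barrier above the separated molecules, in electronic energy at ωB97M-V/def2-TZVP//B3LYP-D3(BJ)/def2-SVP in the gas phase. The blind forecast of 19.0 kcal/mol for the barrier in electronic energy above the separated molecules at ωB97M-V/def2-TZVP//B3LYP-D3(BJ)/def2-SVP in the gas phase lies 1.3 kcal/mol under the calculated value and counts as a hit.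

The same saddle point can also be quoted at other levels. The barrier in electronic energy above the separated molecules in the gas phase, always with the saddle point and the minima on both sides as optimised at B3LYP-D3(BJ)/def2-SVP, comes to 13.6 kcal/mol at B3LYP-D3(BJ)/def2-SVP, 12.3 kcal/mol at B3LYP-D3(BJ)/6-31G(d), 17.8 kcal/mol at B3LYP-D3(BJ)/def2-TZVP, 13.9 kcal/mol at PBE0-D3(BJ)/def2-SVP and 20.3 kcal/mol at ωB97M-V/def2-TZVP. Three of these figures can be read directly against the level of the geometries. Going from B3LYP-D3(BJ)/def2-SVP to B3LYP-D3(BJ)/6-31G(d)//B3LYP-D3(BJ)/def2-SVP, in electronic energy in the gas phase, lowers the barrier, counted from the separated molecules, by 1.3 kcal/mol. In the second comparison, going from B3LYP-D3(BJ)/def2-SVP to B3LYP-D3(BJ)/def2-TZVP//B3LYP-D3(BJ)/def2-SVP, in electronic energy in the gas phase, raises the barrier, counted from the separated molecules, by 4.2 kcal/mol. In the third, going from B3LYP-D3(BJ)/def2-SVP to PBE0-D3(BJ)/def2-SVP//B3LYP-D3(BJ)/def2-SVP, in electronic energy in the gas phase, moves the barrier, counted from the separated molecules, by 0.3 kcal/mol: the two values count as about the same.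

The path leads on to the product. It ends with a -26.5 kcal/mol reaction energy between the minima at the two ends of the path, in electronic energy at ωB97M-V/def2-TZVP//B3LYP-D3(BJ)/def2-SVP in the gas phase. The same path also carries a -19.1 kcal/mol reaction energy between the minima at the two ends of the path, in electronic energy at B3LYP-D3(BJ)/def2-SVP in the gas phase. The step has a -32.3 kcal/mol reaction energy between the separate, relaxed molecules of the two sides, in electronic energy at ωB97M-V/def2-TZVP//B3LYP-D3(BJ)/def2-SVP in the gas phase. The blind forecast of -30.0 kcal/mol for the reaction energy in electronic energy between the separate, relaxed molecules of the two sides at ωB97M-V/def2-TZVP//B3LYP-D3(BJ)/def2-SVP in the gas phase lies 2.3 kcal/mol over the calculated value.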